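In `C[C:4](=O)[N:5](C)/[C:1](C)=[CH:2]/O>>C[C:4](=O)[CH:2](O)/[C:1](C)=[N:5]\C`, how far does the barrier move between two kinds of calculation, and what do I allow for on a next step of the same class?

For this step, C4-C2 has to be made and N5-C4 has to be broken, and the bonds N5-C1 and C1-C2 change in order alongside them. By its class are meant the steps of two public data sets, computed anew, that share its pattern of bonds formed, broken and changed in order between the same elements.

Let us read the reactant atom by atom. It is an amide and an enol in one molecule. N5 carries three groups: a methyl group, the acetyl group through its carbonyl carbon C4, and the alkene carbon C1. C1 carries a methyl group and is double-bonded to C2. C2 bears a hydroxyl group and one hydrogen. C4 bears its carbonyl oxygen and a methyl group, and both stay on it throughout the step.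

The reacting atoms run in a chain: C4, N5, C1, C2. The carbon that receives the acetyl group therefore stands two bonds away from the nitrogen that gives it up. N5-C4 breaks and C4-C2 forms, which takes the acetyl group from N5 to C2. N5-C1 rises to a double bond, and C1-C2 drops to a single bond. At the saddle point, C4, N5, C1 and C2 form a ring of four atoms.

The product is an imine with a new carbon-carbon bond: N5 now bears its methyl group and a double bond to C1, and C2 has become a saturated carbon that bears the acetyl group. Reactant and product are isomers, and one molecule takes part in the step.

Both barriers are electronic energies in the gas phase, counted from the minimum at the reactant end of the path, on geometries from B3LYP-D3(BJ)/def2-SVP. This step's barrier is 74.2 kcal/mol at B3LYP/def2-SVP and 72.6 kcal/mol at B3LYP-D3(BJ)/def2-SVP: it moves by -1.6 kcal/mol. Eight of ten of the 196 steps of its class computed alike show a move between -1.3 kcal/mol and +0.7 kcal/mol, with a median of -0.1 kcal/mol: this step lies under the lower end of that span. A small median move, -0.1 kcal/mol: what counts on a next step of this class computed alike is the allowance, 1.2 kcal/mol around the barrier at B3LYP/def2-SVP with the median added: it held in eight of ten or more of these steps. On this step itself 74.2 kcal/mol with the median added gives 74.1 kcal/mol, 1.5 kcal/mol from the 72.6 kcal/mol at B3LYP-D3(BJ)/def2-SVP: outside that allowance; with nothing added the two barriers lie 1.6 kcal/mol apart; this step is one of the 196 steps counted.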